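How far along its path does the saddle point of this step between a ketene and an alkyne lie, and where does that stand among the steps of its class and beside other classes?

In the ketene `C[C:1](C)=[C:9]=O`, two methyl groups sit on C1, which is doubly bonded to C9, and C9 carries nothing beyond its oxygen, to which it is doubly bonded as well. In the alkyne `CC(=O)[C:5]#[CH:4]`, an acetyl group sits on C5, and C4 carries a single hydrogen at the open end of the triple bond between these two atoms. Of the four reacting atoms, C4 alone bears a hydrogen. The reaction as drawn is `C[C:1](C)=[C:9]=O.CC(=O)[C:5]#[CH:4]>>CC(=O)[C:5]1=[CH:4][C:9](=O)[C:1]1(C)C`.

The step drawn here, read from left to right, is a [2+2] cycloaddition of a ketene with an alkyne to a cyclobutenone.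

Two bonds form. C1-C5 joins the ketene carbon with the two methyl groups to the alkyne carbon with the acetyl group. C9-C4 joins the ketene carbon with the oxygen to the alkyne carbon with the hydrogen. No bond breaks. C1-C9 drops to a single bond. C4-C5, a triple bond in the alkyne, stands as a double bond in the product. The carbon-oxygen double bond at C9 stands in the product as a ring ketone, and the acetyl group stays on C5 with its own carbon-oxygen double bond untouched. Every atom of both partners ends up in `CC(=O)C1=CC(=O)C1(C)C`.

The cyclobutenone holds a ring of four carbon atoms. Going round it from the ketone carbon, one meets C9, C4, C5 and C1, and then C9 again. The two methyl groups remain on C1, which now has four carbon neighbours: the two methyl carbons, C5 and C9. C5 has the acetyl group, the single bond to C1 and the double bond to C4. C4 keeps its hydrogen and is joined to C9. In the ring, C9 therefore stands between the carbon with the two methyl groups and the carbon with the hydrogen.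

Energies are electronic, at B3LYP-D3(BJ)/def2-SVP in the gas phase, counted from the complex of the two partners; how far a bond has come means the share made of its change in Wiberg bond order between the path's two ends. The barrier comes to 25.0 kcal/mol, the reaction energy to -40.7 kcal/mol. The saddle point in numbers: C1-C5 2.81 Å (bond order 0.11) and C9-C4 1.86 Å (bond order 0.44). On the mean the two forming bonds have come 27% of their way at the saddle point; the 39 steps of its class computed alike show a median of 42%, eight of ten between 29% and 46%: this step lies under the lower end of that span. Up to a reaction energy of -40.0 kcal/mol, their median, these steps make up the more downhill half, with saddle points at a median of 36%; the other half at 45%: in this class the bonds have come less far at the saddle points of the more downhill steps; this step is of the more downhill half. Beside two other classes computed alike, from the most downhill on, each with its median reaction energy and the median of how far the bonds have come at its saddle points: this step's own class, 39 steps: -40.0 kcal/mol, 42%; 97 steps of the kind a [3,3]-sigmatropic rearrangement of an allylic imidate to an amide (the Overman type): -19.2 kcal/mol, 45%; 183 steps of the kind a 1,5-shift of an acyl group between the two oxygens of an enol ester of a 1,3-dicarbonyl compound: +0.3 kcal/mol, 50%. In 0 of every 100 steps of this step's class the bond that stands in C1-C5's place is further along at the saddle point than the one in C9-C4's, in 97 the other way round; in 3 the two are level or no call can be made; in this step C9-C4 is the further along. Within 13 points of the median of this step's class: there lie eight of ten or more of its steps, and so much a next step of the class has to allow for; less far the more downhill that next step is.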